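The 4-bromophenyl member: `CS[C:9](=[S:6])[O:3][c:1]1ccccc1-c1ccc(Br)cc1>>CS[C:9]([S:6][c:1]1ccccc1-c1ccc(Br)cc1)=[O:3]`. The methoxy member: `COc1cccc[c:1]1[O:3][C:9](SC)=[S:6]>>COc1cccc[c:1]1[S:6][C:9](SC)=[O:3]`. Read from left to right, both reactions drawn here are of one class: each is a 1,3 shift of an aryl group from oxygen to sulfur in O-aryl thiono compounds.

Same in both: the core. A ring carbon, C1, carries O3; O3 is bound to C9; C9 is double-bonded to S6 and also bears a methylthio group. Note to self: the labelled atoms make a chain, C1, O3, C9, S6, and the methylthio group is drawn unchanged on both sides. Bond changes, for both reactions: C1-S6 forms and C1-O3 breaks. O3-C9 is drawn single on the left and double on the right, and C9-S6 is drawn double on the left and single on the right.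

One group differs, on the benzene ring that holds C1. In the 4-bromophenyl member, the ring carbon directly bonded to C1 carries a second benzene ring, with bromine para to the link between the rings. In the methoxy member, that same ring position carries a methoxy group, its oxygen bonded to the ring. So in each case the group sits next to a reacting atom, on the neighbour of C1, and the carbon bearing it gains or loses no bond.

Each product has C9 as a carbonyl carbon, double-bonded to O3, with the methylthio group in place and S6 bridging C9 to C1 of the aryl ring; the group beside C1 stays where it was drawn.

For either member a barrier is the height above the reactant at its lowest located minimum; no structure is optimised anew for either level: the geometries are those of B3LYP-D3(BJ)/def2-SVP; the barriers are given in electronic energy, in the gas phase; which barrier is the lower is said only for gaps over 1.0 kcal/mol. At B3LYP/def2-SVP one finds a barrier of 40.1 kcal/mol for the 4-bromophenyl member and of 41.5 kcal/mol for the methoxy member, a gap of 1.4 kcal/mol with the 4-bromophenyl member as the lower. For the 4-bromophenyl member the barrier at B3LYP-D3(BJ)/def2-SVP is 40.8 kcal/mol, for the methoxy member it is 41.5 kcal/mol: 0.7 kcal/mol apart, and so too close to call. Going from B3LYP/def2-SVP to B3LYP-D3(BJ)/def2-SVP, the barrier of the 4-bromophenyl member moves by +0.7 kcal/mol, that of the methoxy member by 0.0 kcal/mol; with its sign, as the methoxy member's barrier less the 4-bromophenyl member's, the gap reads +1.4 kcal/mol and then +0.7 kcal/mol: a move of 0.7 kcal/mol. Over 160 counted pairs, made of 145 reactions of this class, a single barrier moves by a median of 0.3 kcal/mol, the gap of a pair by a median of 0.1 kcal/mol, signs left aside; eight of ten gaps stay within 0.5 kcal/mol; 48 of the pairs have a gap that is called at B3LYP/def2-SVP: at B3LYP-D3(BJ)/def2-SVP the order is kept in 39 of these, turned round in none and too close to call in 9; this pair is one of those counted. When a further pair of the class is taken up, take the gap at B3LYP/def2-SVP as the estimate of the gap at B3LYP-D3(BJ)/def2-SVP, usually to within 0.5 kcal/mol; a single barrier is another matter: its median move, 0.3 kcal/mol, is at least twice the gap's, 0.1 kcal/mol; these numbers are on the change of level alone, not on how true either level is. Here the gap moves by 0.7 kcal/mol, which is beyond the allowance of 0.5 kcal/mol; the order of the two is called at B3LYP/def2-SVP and too close to call at B3LYP-D3(BJ)/def2-SVP.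

How often such an estimate holds was counted on some computed cases of the class; for further cases it may hold less often.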